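On seeing `C[C:1](=[C:6]=N)[CH:4]=[C:9](C)C` and its product `[H]/N=[C:6]1\[C:1](C)=[CH:4][C:9]1(C)C`, the forecaster thought of a thermal ring closure involving four electrons. The forecaster reasoned that two of these electrons would come from the double bond of the cumulated unit and that the other two would come from the alkene. The drawn structures show what has to happen. C6 is the central carbon of the cumulated unit, bonded to C1 on one side and to nitrogen on the other. C9 is the alkene end that carries two methyl groups, and C4 links it to C1, which carries a methyl group of its own. C9-C6 forms, so a ring of four atoms closes. C1-C6 drops to a single bond, C1-C4 rises to a double bond, and C9-C4 drops to a single bond, while the double bond from C6 to nitrogen remains outside the ring.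

The forecaster argued that an in-plane orbital at the linear carbon should already point toward the alkene end, so that the approach should be direct. It reasoned that the two methyl groups on the alkene end should help closure and that the nitrogen should ease the bending of the cumulated unit. The forecaster held that the cost of making a small ring with two double bonds attached would keep the barrier from being small. It expected the barrier to lie somewhat below that of related all-carbon closures. The forecaster pictured a long forming bond at the transition state, as it would be in a pericyclic closure. It judged that such a length would fall about midway between the reactant separation and the product bond, so it guessed a central transition state.

The calculation locates a saddle point in which the reacting atoms form a ring of four atoms, with a single imaginary frequency of 578i cm-1, and along the path the bonds change in one stage. The geometry shows C9-C6 at 2.12 Å at the transition state, against C9-C6 at 1.55 Å at the product end of the path. For the electronic picture, the bond orders are of Wiberg's kind, in the IAO basis and the charges are IAO charges, at B3LYP-D3(BJ)/def2-SVP. The new bond appears as C9-C6 with a bond order of 0.42 at the transition state, and C9-C6 stands at 42% of its change in bond order. Around the rest of the ring the calculation gives C1-C6 with a bond order of 1.36, C1-C4 with a bond order of 1.40 and C9-C4 with a bond order of 1.34. The charges on the two bonding carbons are C6 with a charge of 0.19 e at the reactant end of the path and C9 with a charge of 0.03 e. At the saddle point the calculation gives C6 with a charge of 0.19 e at the transition state and C9 with a charge of 0.02 e.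

How high is the saddle point? On the convention: unless something else is named, an energy here is an electronic energy at ωB97M-V/def2-TZVP on geometries from B3LYP-D3(BJ)/def2-SVP in the gas phase, and a barrier is counted from the minimum at the reactant end of the path. The calculation gives a 36.4 kcal/mol barrier in electronic energy above the minimum at the reactant end of the path at ωB97M-V/def2-TZVP//B3LYP-D3(BJ)/def2-SVP in the gas phase. Across the methods, the same saddle point gives a barrier in electronic energy above the minimum at the reactant end of the path in the gas phase of 35.6 kcal/mol at B3LYP-D3(BJ)/def2-SVP, 38.0 kcal/mol at M06-2X/def2-TZVP and 36.4 kcal/mol at ωB97M-V/def2-TZVP. The closure comes with a reaction energy of -4.4 kcal/mol in electronic energy between the minima at the two ends of the path at ωB97M-V/def2-TZVP//B3LYP-D3(BJ)/def2-SVP in the gas phase.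

The guesses can now be taken in turn. On the energy, the blind forecast of 27.0 kcal/mol for the barrier in electronic energy above the minimum at the reactant end of the path at ωB97M-V/def2-TZVP//B3LYP-D3(BJ)/def2-SVP in the gas phase came out 9.4 kcal/mol too low. On the forming bond, the blind forecast of 2.12 Å for C9-C6 at the transition state came out exactly right, which counts as a hit. On the place of the saddle point along the path, the blind forecast that the transition state would be central holds: this is a central transition state.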